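Which bonds have to be made and broken in `C[C@@H:1]1[C:4](=[O:9])[CH2:5][CH:2]=[C:6]1Cc1ccccc1>>C/[CH:1]=[C:6](\Cc1ccccc1)[CH:2]=[CH2:5].[C-:4]#[O+:9]`? C1-C4 and C5-C4 break, and no bond forms between atoms that start apart.

As drawn, from left to right, this step is a cheletropic loss of carbon monoxide from a cyclic ketone to a diene.

What is the starting molecule? It is a five-membered ring of C1, C4, C5, C2 and C6. C4 is the ketone carbon and bears O9, and C6 and C2 share the ring's double bond. C1 is a stereocentre with a methyl group and one hydrogen. C5 is a methylene carbon between C4 and C2, C2 has one hydrogen, and C6 bears the benzyl group.

What leaves the ring? C4 and O9 depart as carbon monoxide, in which C4-O9 rises to a triple bond.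

What remains of the ring? An open chain of four carbons remains, running C1, C6, C2, C5. C1-C6 rises to a double bond, C2-C5 rises to a double bond, and C6-C2 drops to a single bond. C5 is now a methylene end. The methyl group on C1 and the benzyl group on C6 are drawn on the same side of C1-C6.

Every structure stays as optimised in the gas phase; a solvent model changes the energy alone; one level serves throughout, B3LYP-D3(BJ)/def2-SVP, and the energies are electronic; every barrier is taken from the reactant at its lowest located minimum.

For this step the calculation gives a barrier of 53.4 kcal/mol in the gas phase and of 54.5 kcal/mol in a conductor-like polarizable continuum model of toluene, and the shift is +1.1 kcal/mol.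

With 453 steps of this class counted, a median shift of +1.1 kcal/mol is found, and a span of +0.6 kcal/mol to +1.4 kcal/mol for eight of ten; this step, itself counted, lies within that span.

With a further step of the class in view, add 1.1 kcal/mol to the value in the gas phase, and the result estimates that step's barrier in the conductor-like model of toluene; that estimate has a margin of 0.5 kcal/mol, the farthest that the span runs from its median; the margin tells how well the one medium's barrier can stand in for the other's, nothing on the continuum model's accuracy.

For the step at hand, 53.4 kcal/mol plus 1.1 kcal/mol gives 54.5 kcal/mol, the very value computed in the conductor-like model of toluene, to the tenth; without the 1.1 kcal/mol of the rule the gap is 1.1 kcal/mol.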